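The forecaster saw the structures, the bonds that change, the level, the medium and the question. Every computed number stayed hidden from it. I begin where it began, with the reaction as drawn: `O=C[C:1]#[N+:3][S-:7].CC(C)C(=O)[CH:9]=[CH2:4]>>CC(C)C(=O)[C@H:9]1[C:1](C=O)=[N:3][S:7][CH2:4]1`.

The step drawn here, read from left to right, is a 1,3-dipolar cycloaddition of a nitrile sulfide to an alkene.

Partner A is `O=C[C:1]#[N+:3][S-:7]`, which bears C1, N3 and S7, and partner B is `[CH2:4]=[CH:9]C(=O)C(C)C`, which bears C4 and C9.

I read the drawing atom by atom. C1 carries the formyl group. N3 sits between C1 and S7, with a positive formal charge on N3 and a negative one on S7. C9 carries the acyl group, and C4 is the methylene end. Two bonds form: C1-C9 and S7-C4. C1-N3 is drawn triple on the left and double on the right. C9-C4 drops to a single bond. The product holds a five-membered ring.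

Now I follow the forecaster. It reasoned that the formyl group would pull density from C1 and make that carbon the electrophilic end. It reasoned that large, polarizable sulfur would be the nucleophilic end. The forecaster expected the acyl group to make C4 the electrophilic site and to leave C9 to pair with an electron-poor partner. The forecaster judged both ends matched, and it expected that match to keep the enthalpic cost in check. It expected a further entropic penalty from bringing two molecules into one ordered transition state. It reasoned that the barrier would combine both costs.

The lengths came next in its reasoning. It reasoned that C1-C9 would be the shorter contact because of the intrinsic shortness of carbon-carbon bonds and the compactness of C1. It expected S7-C4 to be long because of the place of sulfur in the third row. The forecaster pictured the dipole still close to linear at the transition state, and it reasoned that the new bonds would still be far from their final lengths. An early transition state should be the result.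

Now the calculation. It locates the saddle point with a single imaginary frequency of 294i cm-1. The path has a single stage.

I take the carbon end of the new ring. The optimised structure has C1-C9 measuring 2.33 Å at the transition state. The forecast of 2.25 Å for C1-C9 came out 0.08 Å too short, which counts as a hit.

I move to the sulfur end. Here the structure has S7-C4 measuring 2.75 Å. The forecast of 2.55 Å for S7-C4 came out 0.20 Å too short.

I want the finished ring for scale. The closed ring has C1-C9 measuring 1.53 Å at the product end of the path and S7-C4 measuring 1.86 Å.

How far have the bonds come? The bond orders are of Wiberg's kind, in the IAO basis and the charges are IAO charges, at B3LYP-D3(BJ)/def2-SVP. The two new contacts carry a bond order of 0.22 for C1-C9 at the transition state and a bond order of 0.24 for S7-C4. The two old multiple bonds carry a bond order of 2.11 for C1-N3 and a bond order of 1.65 for C9-C4. C1-C9 has made 23% of its change in bond order, and S7-C4 has made 25% of its change in bond order. The two forming bonds have made 24% of their change in bond order on average. At the transition state, S7-C4 and C1-C9 are about equally far along. The path also yields a synchronicity of 0.96 at the transition state. The blind forecast that the transition state would be early holds: the transition state is early.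

Then the motion across the saddle point. C1-C9 makes up 75% of the stretching of the two forming bonds in the imaginary mode, and S7-C4 makes up 25% of the stretching of the two forming bonds in the imaginary mode.

I turn to the orbitals. The gap from the HOMO of partner B to the LUMO of partner A at B3LYP-D3(BJ)/def2-SVP, 3.7 eV, is smaller than the gap from the HOMO of partner A to the LUMO of partner B at B3LYP-D3(BJ)/def2-SVP, 5.1 eV.

What about charge between the partners? Partner A has given up 0.03 e of charge at the transition state, and partner B has taken up 0.03 e of charge at the transition state.

Now I need energies. Barriers are counted from the separated molecules; unless something else is named they are given in free energy (harmonic, 1 atm), in the gas phase, at ωB97M-V/def2-TZVP//B3LYP-D3(BJ)/def2-SVP.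

Each partner must distort to reach the saddle point. The electronic distortion energy of partner A at B3LYP-D3(BJ)/def2-SVP in the gas phase, 11.5 kcal/mol, is larger than that of partner B, 3.4 kcal/mol. The distorted pair then meets, and I write down an electronic interaction energy of -17.2 kcal/mol between the two distorted partners at the transition state at B3LYP-D3(BJ)/def2-SVP in the gas phase.

The full step carries a reaction energy in free energy (harmonic, 1 atm) between the separate, relaxed molecules of the two sides at ωB97M-V/def2-TZVP//B3LYP-D3(BJ)/def2-SVP in the gas phase that comes to -42.1 kcal/mol.

How high is the climb? The barrier in free energy (harmonic, 1 atm) above the separated molecules in the gas phase, always with the saddle point and the minima on both sides as optimised at B3LYP-D3(BJ)/def2-SVP, comes to 10.9 kcal/mol at B3LYP-D3(BJ)/def2-SVP, 15.3 kcal/mol at M06-2X/6-31G(d), 12.6 kcal/mol at PBE0-D3(BJ)/def2-TZVP, 17.5 kcal/mol at ωB97X-D/def2-TZVP and 15.6 kcal/mol at ωB97M-V/def2-TZVP. The blind forecast of 24.0 kcal/mol for the barrier in free energy (harmonic, 1 atm) above the separated molecules at ωB97M-V/def2-TZVP//B3LYP-D3(BJ)/def2-SVP in the gas phase came out 8.4 kcal/mol too high.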